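`[CH2:4]=[O+:8][O-:9].C[C:7](C1CC1)=[CH2:6]`

What has to happen to C4-C7, O9-C6, C4-O8 and C7-C6 in `[CH2:4]=[O+:8][O-:9].C[C:7](C1CC1)=[CH2:6]>>C[C@@:7]1(C2CC2)[CH2:4][O:8][O:9][CH2:6]1`? As drawn, from left to right, this step is a 1,3-dipolar cycloaddition of a carbonyl oxide to an alkene. C4-C7 and O9-C6 are the two new bonds. C4-O8 drops to a single bond, and C7-C6 drops to a single bond. On the left stand two molecules. The carbonyl oxide `[CH2:4]=[O+:8][O-:9]` is a chain of three heavy atoms: C4, a methylene end, is double-bonded to O8, which bears the formal positive charge, and O8 is joined to the terminal O9, which bears the formal negative charge. The alkene `[CH2:6]=[C:7](C)C1CC1` has a methylene end at C6, and its other alkene carbon, C7, carries a methyl group and a cyclopropyl group. On the right stands one molecule, `C[C:7]1(C2CC2)[CH2:4][O:8][O:9][CH2:6]1`, with no formal charges. It is a five-membered ring of three carbons and two oxygens. In it the methylene C4 lies between C7 and O8, and the methylene C6 lies between C7 and O9. The comparison is of electronic energies in the gas phase; the two levels differ in how the energy is computed, not in the structures: the geometries are those of B3LYP-D3(BJ)/def2-SVP; each reaction energy is taken between the separate, relaxed molecules of the two sides. At B3LYP-D3(BJ)/def2-SVP this step's reaction energy is -64.8 kcal/mol; at B3LYP-D3(BJ)/def2-TZVP it is -57.6 kcal/mol; the shift is +7.2 kcal/mol. Over 241 counted steps of this class, the shift has a median of +7.1 kcal/mol, eight of ten from +6.5 kcal/mol to +8.1 kcal/mol; this step is among those counted and lies inside that span. With a further step of this class in hand, its reaction energy at B3LYP-D3(BJ)/def2-SVP plus 7.1 kcal/mol stands for the one at B3LYP-D3(BJ)/def2-TZVP, with a margin of 1.0 kcal/mol, that span's farthest reach from its median; it is the shift's spread that the margin measures: how near either level comes to the true value is another matter. On this step: -64.8 kcal/mol plus 7.1 kcal/mol gives -57.7 kcal/mol, against -57.6 kcal/mol at B3LYP-D3(BJ)/def2-TZVP; the two values lie 0.1 kcal/mol apart, inside the margin. This step's reaction energy is better taken from ωB97M-V/def2-TZVP, which on the same geometries gives -68.6 kcal/mol.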